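Question: in the step `COc1ccc(cc1)-c1cnc2nc(-c3c(ccc([c:7]3)N(C(=O)c3occc3)C[CH:2]=[CH2:6])F)oc2c1>>Fc1ccc2N(C(=O)c3ccco3)C[CH:2][CH2:6][c:7]2c1-c1nc2c(cc(cn2)-c2ccc(cc2)OC)o1`, which bonds change, what do they measure at the transition state, and how large is the barrier?

C7 is the carbon of the benzene ring that carries the radical. One of its ring neighbours bears the amide nitrogen; the other bears a fused bicyclic heteroaryl group with a methoxyphenyl group on it, and a fluorine sits on the next ring carbon beyond that neighbour. The amide nitrogen also holds a carbonyl group bearing a furan ring, and a methylene group that leads to C2. C2 bears one hydrogen and is doubly bonded to the terminal C6, which bears only hydrogens.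

The drawing shows an attack of an aryl radical on an allyl group that makes a six-membered ring.

The bond C6-C7 forms, and C6-C2 drops to a single bond, leaving the radical on C2 in the product. The new ring holds C7, C6, C2, the methylene carbon, the nitrogen and the ring carbon that bears it.

What do these two bonds measure? The allyl double bond of the reactant has C6-C2 at 1.32 Å at the reactant end. The transition state has C6-C7 of length 2.36 Å at the saddle point and a C6-C2 distance of 1.34 Å at the saddle. The new ring has a C6-C7 length of 1.51 Å at the path's end and a C6-C2 distance of 1.49 Å at the path's product end.

How high does the barrier lie? For the energies, barriers count from the starting minimum, in gas-phase free energy (1 atm, 298 K, Grimme's treatment of low modes). OrbMol v2 (a neural network potential) produced the energies and geometries. The computation shows a barrier that comes to 3.1 kcal/mol. The barrier belongs to one starting conformer.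

And where does the step finish? The closure comes out with a reaction energy of -38.1 kcal/mol between the two end minima. The potential aims to copy ωB97M-V/def2-TZVPD.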